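How high is the barrier of `C[C:7]1=[C:4](C(F)(F)F)[C@H:1]2[C:3](C(F)(F)F)=[CH:6][C@@H:5]1[C:9](=O)[O:8]2>>O=[C:9]=[O:8].C[c:7]1[cH:5][cH:6][c:3](C(F)(F)F)[cH:1][c:4]1C(F)(F)F`, and what does that number stand for?

The bridgehead C1 carries O8 and one hydrogen, and its neighbours C3 and C4 each bear a trifluoromethyl group. The other bridgehead, C5, carries C9 and one hydrogen. Its neighbours are C6, which bears a hydrogen, and C7, which bears the methyl group. C9 is a carbonyl carbon bonded to O8, and C7-C4 and C3-C6 are the drawn double bonds. The bonds that must break are C5-C9 and C1-O8.

The step drawn here, read from left to right, is a retro-Diels-Alder loss of carbon dioxide from the bicyclic adduct of a 2-pyrone and an alkyne.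

From these structures one would expect a negative reaction energy. The forecaster reasoned that the six-membered ring would become aromatic and that carbon dioxide would be an exceptionally stable fragment. The forecaster pictured both bonds breaking at once, with a barrier that should sit slightly below that of a comparable hydrocarbon step. The forecaster thought the forming ring would have partial aromatic character at the saddle point and that carbon dioxide would be a good leaving fragment. The forecaster judged that the two trifluoromethyl groups and the methyl group would not shift the barrier substantially.

For the height of the climb, energies are given in electronic energy at ωB97M-V/def2-TZVP//B3LYP-D3(BJ)/def2-SVP in the gas phase, unless something else is named, and a barrier is counted from the reactant at its lowest located minimum. The calculation finds a 20.1 kcal/mol barrier in electronic energy above the reactant at its lowest located minimum at ωB97M-V/def2-TZVP//B3LYP-D3(BJ)/def2-SVP in the gas phase for this saddle point. The blind forecast of 25.0 kcal/mol for the barrier in electronic energy above the reactant at its lowest located minimum at ωB97M-V/def2-TZVP//B3LYP-D3(BJ)/def2-SVP in the gas phase was 4.9 kcal/mol too high.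

This bare electronic figure is where the kinds of energy begin. Zero-point energy is the vibrational energy that a molecule keeps even at absolute zero. With that term the step shows an 18.0 kcal/mol barrier in electronic energy with zero-point energy above the reactant at its lowest located minimum at ωB97M-V/def2-TZVP//B3LYP-D3(BJ)/def2-SVP in the gas phase. The next entry on the ladder is an 18.2 kcal/mol barrier in enthalpy above the reactant at its lowest located minimum at ωB97M-V/def2-TZVP//B3LYP-D3(BJ)/def2-SVP in the gas phase. The ladder then reaches a 17.6 kcal/mol barrier in free energy (harmonic, 1 atm) above the reactant at its lowest located minimum at ωB97M-V/def2-TZVP//B3LYP-D3(BJ)/def2-SVP in the gas phase. A separate treatment of the low modes yields a 17.7 kcal/mol barrier in free energy (low modes after Grimme, 1 atm) above the reactant at its lowest located minimum at ωB97M-V/def2-TZVP//B3LYP-D3(BJ)/def2-SVP in the gas phase. A change of standard state brings a 17.6 kcal/mol barrier in free energy (harmonic, 1 M) above the reactant at its lowest located minimum at ωB97M-V/def2-TZVP//B3LYP-D3(BJ)/def2-SVP in the gas phase. The same change with the low modes treated separately brings a 17.7 kcal/mol barrier in free energy (low modes after Grimme, 1 M) above the reactant at its lowest located minimum at ωB97M-V/def2-TZVP//B3LYP-D3(BJ)/def2-SVP in the gas phase.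

Now the geometries stay fixed and the method changes. With the saddle point and the minima on both sides kept as optimised at B3LYP-D3(BJ)/def2-SVP, the barrier in electronic energy above the reactant at its lowest located minimum in the gas phase comes to 15.9 kcal/mol at B3LYP-D3(BJ)/def2-SVP, 19.5 kcal/mol at PBE0-D3(BJ)/def2-SVP, 21.1 kcal/mol at ωB97X-D/def2-SVP and 20.1 kcal/mol at ωB97M-V/def2-TZVP. As a shift, going from B3LYP-D3(BJ)/def2-SVP to PBE0-D3(BJ)/def2-SVP//B3LYP-D3(BJ)/def2-SVP, in electronic energy in the gas phase, raises the barrier, counted from the reactant at its lowest located minimum, by 3.6 kcal/mol. In the same way, going from B3LYP-D3(BJ)/def2-SVP to ωB97X-D/def2-SVP//B3LYP-D3(BJ)/def2-SVP, in electronic energy in the gas phase, raises the barrier, counted from the reactant at its lowest located minimum, by 5.2 kcal/mol.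

What remains is where the step leads. The path shows a reaction energy of -46.4 kcal/mol in electronic energy between the minima at the two ends of the path at ωB97M-V/def2-TZVP//B3LYP-D3(BJ)/def2-SVP in the gas phase. The geometry's method shows a reaction energy of -51.6 kcal/mol in electronic energy between the minima at the two ends of the path at B3LYP-D3(BJ)/def2-SVP in the gas phase. The step also has a reaction energy of -43.1 kcal/mol in electronic energy between the separate, relaxed molecules of the two sides at ωB97M-V/def2-TZVP//B3LYP-D3(BJ)/def2-SVP in the gas phase. The blind forecast of -42.0 kcal/mol for the reaction energy in electronic energy between the separate, relaxed molecules of the two sides at ωB97M-V/def2-TZVP//B3LYP-D3(BJ)/def2-SVP in the gas phase was 1.1 kcal/mol too high, which counts as a hit.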